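Bonds to make and bonds to break, with a label on every reacting atom: `[CH:1]#[N+:8][CH2-:5].COC[CH:3]=[CH2:4]>>COC[C@@H:3]1[CH2:5][N:8]=[CH:1][CH2:4]1`. As drawn, from left to right, this step is a 1,3-dipolar cycloaddition of a nitrile ylide to an alkene. The bonds to make are C1-C4 and C5-C3, two in all, and no bond breaks outright. The ylide, `[CH:1]#[N+:8][CH2-:5]`, is a chain of three heavy atoms: C1, N8 and C5. C1 is its terminal carbon, with one hydrogen, and a triple bond joins it to N8. N8 carries the formal positive charge and has no hydrogen. C5 is a methylene end, with two hydrogens and the formal negative charge, and a single bond joins it to N8, as drawn on both sides of the arrow. The alkene, `[CH2:4]=[CH:3]COC`, offers C3 and C4. C4 is its terminal carbon, with two hydrogens and no substituent. C3 has one hydrogen and the one substituent of the molecule, a methoxymethyl group, and the ether oxygen of that group is in none of the bond changes. The new bonds pair C1 with the unsubstituted C4, and C5 with the substituted C3. C4-C3 drops to a single bond. The product, `COC[C@H:3]1[CH2:4][CH:1]=[N:8][CH2:5]1`, has a new five-membered ring of C3, C5, N8, C1 and C4, and it carries no formal charges. N8 now bears a double bond to C1, which keeps its hydrogen and has C4 as a new neighbour. C5 and C4 are ring methylene groups. C3 is the ring carbon that holds the methoxymethyl group and one hydrogen, and as drawn it is a stereocentre, written as one of its two mirror-image forms. In this class two molecules meet at the saddle point; level, geometries and harmonic frequencies: B3LYP-D3(BJ)/def2-SVP, gas phase; both barriers count from the separated molecules. Added here is the change in zero-point energy, the energy that a molecule's vibrations keep even at absolute zero. This reaction's barrier: 4.0 kcal/mol in electronic energy, 5.7 kcal/mol with zero-point energy; the correction is +1.7 kcal/mol. Over 104 counted reactions of the class: a median of +1.4 kcal/mol, +1.0 kcal/mol to +1.6 kcal/mol for four in five. Adding 1.4 kcal/mol to the electronic barrier of each of these reactions gave the one with zero-point energy to within 0.4 kcal/mol in at least four cases in five: the margin to keep. This reaction's own sum, 5.4 kcal/mol, misses the computed 5.7 kcal/mol by 0.3 kcal/mol: inside the margin.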